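How far apart are the two ring-closing carbons at the top of the barrier? Let us put the step on the board: `COC(=O)C[C:3]#[N+:9][N-:1][C:7](OC)=[CH2:6]>>COC(=O)C[C:3]1=[N:9][N:1]=[C:7](OC)[CH2:6]1`. As drawn, from left to right, this step is a 1,5-electrocyclisation of an N-vinyl nitrile imine.

We read the left side along the chain. C3 carries a methylene that bears the ester group, and C3 is triply bonded to N9, which has a formal positive charge. N9 is joined to N1, which has a formal negative charge. N1 is joined to C7, and C7 holds a methoxy group and a double bond to the terminal methylene carbon C6. On the right side we have a five-membered ring, and both formal charges have gone.

As drawn, one bond forms, C3-C6, and none breaks. Around it the chain is redrawn: C7-C6 drops to a single bond, N1-C7 rises to a double bond, and C3-N9 goes from triple to double. So the ester side chain sits next to one reacting carbon, and the methoxy group sits on C7, next to the other. What do we want to know? Does the new bond carry the change on its own, or do the bonds of the chain move with it? And which of the two carbon ends carries the negative charge on the way up?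

Let us go to the top. At the transition state the two carbons stand apart, with a C3-C6 distance of 2.51 Å at the transition state, and the path ends at a C3-C6 distance of 1.50 Å at the product end of the path. The charges are IAO charges and the bond orders are of Wiberg's kind, in the IAO basis, at B3LYP-D3(BJ)/def2-SVP. We now find a bond order of 0.29 for C3-C6 at the transition state, and C3-C6 has made 22% of its change in bond order.

What about the chain at that same point? The optimised saddle point has a bond order of 2.05 for C3-N9, a bond order of 1.50 for C7-C6 and a bond order of 1.23 for N1-C7. Between the two nitrogens we see a bond order of 1.37 for N1-N9. This is an early transition state.

Now the carbon ends. The calculation has C6 with a charge of -0.42 e at the reactant end of the path and C6 with a charge of -0.42 e at the transition state. Across the gap we have C3 with a charge of -0.02 e at the reactant end of the path and C3 with a charge of 0.04 e at the transition state.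

Does the path pause anywhere on its way across? The path runs in one stage.

How high is the climb, and where does it end? Energies are given in electronic energy at ωB97M-V/def2-TZVP//B3LYP-D3(BJ)/def2-SVP in the gas phase and a barrier is counted from the reactant at its lowest located minimum, unless something else is named. For this ring closure we get a barrier of 12.2 kcal/mol at ωB97M-V/def2-TZVP//B3LYP-D3(BJ)/def2-SVP in the gas phase, in electronic energy, above the reactant at its lowest located minimum. The step closes with a reaction energy of -57.8 kcal/mol at ωB97M-V/def2-TZVP//B3LYP-D3(BJ)/def2-SVP in the gas phase, in electronic energy, between the reactant and the product, each at its lowest located minimum.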